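`C1C[N+:1]([O-:8])=[CH:7]C1.FC[C:9]#[CH:5]>>FC[C:9]1=[CH:5][O:8][N:1]2CCC[C@H:7]21`

`C1C[N+:1]([O-:8])=[CH:7]C1.c1coc(C[C:9]#[CH:5])n1>>c1coc(C[C:9]2=[CH:5][O:8][N:1]3CCC[C@@H:7]32)n1`

As drawn, from left to right, either reaction is a 1,3-dipolar cycloaddition of a nitrone to an alkyne.

Same in the fluoro member and the oxazol-2-yl member: the nitrone, a five-membered ring of N1, C7 and three methylene carbons, with N1 formally positive, double-bonded to C7 and carrying O8, which is formally negative. The alkyne core is shared too: a terminal triple bond, with C5 bearing its hydrogen and C9 bearing a methylene carbon. Two bonds form in each reaction, C7-C9 and O8-C5, and no bond is drawn as breaking. C7-N1 drops to a single bond. C9-C5 is triple in the alkyne and double in the product. The one change sits on that methylene carbon: the fluoro member has a fluorine atom there, the oxazol-2-yl member an oxazole ring, five-membered, made of oxygen, nitrogen and three carbons, and joined through the carbon between its oxygen and nitrogen. The changed group stands one carbon away from C9, an atom that receives a new bond, and on neither reacting atom itself. Each product is a fused bicycle: the new five-membered ring of N1, O8, C5, C9 and C7 shares C7-N1 with the original ring. C5 keeps its hydrogen, C7 is drawn as a stereocentre, and the methylene carbon with its group hangs on C9.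

Every barrier below is an electronic energy in the gas phase; the two barriers have the same kind of zero: the separated molecules; two barriers that lie 1.0 kcal/mol or less apart count as too close to call; the energies at both levels rest on the geometries optimised at B3LYP-D3(BJ)/def2-SVP.

The fluoro member's barrier stands at 11.6 kcal/mol and the oxazol-2-yl member's at 13.4 kcal/mol at M06-2X/def2-TZVP; the gap is 1.8 kcal/mol, and the lower barrier is the fluoro member's.

At ωB97M-V/def2-TZVP the calculation gives 10.4 kcal/mol for the fluoro member and 11.8 kcal/mol for the oxazol-2-yl member; between the two lies a gap of 1.4 kcal/mol, the fluoro member being the lower.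

The barriers move by -1.2 kcal/mol for the fluoro member and by -1.6 kcal/mol for the oxazol-2-yl member between M06-2X/def2-TZVP and ωB97M-V/def2-TZVP; the gap between the two, counted as the oxazol-2-yl member's barrier less the fluoro member's, changes from +1.8 kcal/mol to +1.4 kcal/mol, by 0.4 kcal/mol.

Taking the counted pairs of the class together, 292 pairs of 296 reactions, the median size of a barrier's move is 1.2 kcal/mol, that of a gap's move 0.2 kcal/mol; 0.3 kcal/mol or less is the move of eight gaps in ten; 196 of the pairs have a gap that is called at M06-2X/def2-TZVP: at ωB97M-V/def2-TZVP the order is kept in 182 of these, turned round in none and too close to call in 14; the count takes in this pair too.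

Where a further pair of the class comes in, take the gap at M06-2X/def2-TZVP as the estimate of the gap at ωB97M-V/def2-TZVP, usually to within 0.3 kcal/mol; the barriers themselves move at least twice as far: 1.2 kcal/mol in the median against 0.2 kcal/mol; how true either level is lies outside these numbers.

This pair's gap moves by 0.4 kcal/mol, beyond the allowance of 0.3 kcal/mol; the order of the two holds, with the fluoro member the lower at M06-2X/def2-TZVP as at ωB97M-V/def2-TZVP.

How often such an estimate holds was counted on some computed cases of the class; for further cases it may hold less often.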